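The bonds to be made in `CC(=O)[CH:7]=[N+:5]=[N-:9].COC(=O)C[C:2](C)=[CH2:6]>>COC(=O)C[C@:2]1(C)[N:9]=[N:5][C@H:7](C(C)=O)[CH2:6]1` are C7-C6 and N9-C2. In the same step C7-N5 drops to a single bond, and C6-C2 drops to a single bond. The step drawn here, read from left to right, is a 1,3-dipolar cycloaddition of a diazo compound to an alkene.

The diazo compound `CC(=O)[CH:7]=[N+:5]=[N-:9]` has C7 bonded to a carbonyl group and to N5, and N5 is the central atom of the chain that ends in N9. As drawn, N5 bears a positive formal charge and N9 a negative one. The alkene `[CH2:6]=[C:2](C)CC(=O)OC` has a methylene end, C6, while C2 bears a methyl group and a side chain ending in the ester group. The product `COC(=O)C[C@@:2]1(C)[CH2:6][C@@H:7](C(C)=O)[N:5]=[N:9]1` has a five-membered ring that runs through C2, N9, N5, C7 and C6, and its two nitrogen atoms carry no formal charge.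

The saddle point and the minima on both sides were optimised at B3LYP-D3(BJ)/def2-SVP in the gas phase. At the saddle point the reacting atoms form a ring of five atoms, and the arrangement is s-cis: the oxygen of the carbonyl group on C7 lies on the same side of its bond to C7 as the double bond C7-N5. How high is the barrier to this step, and what value does it take at other levels on the same structures?

Unless the sentence names something else, read every energy as electronic energy at B3LYP-D3(BJ)/def2-SVP in the gas phase and every barrier as measured from the separated molecules. For the level of the optimisation, the calculation gives a 13.4 kcal/mol barrier at B3LYP-D3(BJ)/def2-SVP in the gas phase, in electronic energy, above the separated molecules, and the step has a reaction energy of -31.5 kcal/mol at B3LYP-D3(BJ)/def2-SVP in the gas phase, in electronic energy, between the separate, relaxed molecules of the two sides.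

What does a second basis set give, with the functional of the optimisation kept? This single point yields a 12.5 kcal/mol barrier at B3LYP-D3(BJ)/6-31G(d)//B3LYP-D3(BJ)/def2-SVP in the gas phase, in electronic energy, above the separated molecules, along with a reaction energy of -34.0 kcal/mol at B3LYP-D3(BJ)/6-31G(d)//B3LYP-D3(BJ)/def2-SVP in the gas phase, in electronic energy, between the separate, relaxed molecules of the two sides. With B3LYP-D3(BJ)/def2-SVP as the reference, B3LYP-D3(BJ)/6-31G(d)//B3LYP-D3(BJ)/def2-SVP moves the barrier, counted from the separated molecules, by no more than 0.9 kcal/mol, in electronic energy in the gas phase: the two values count as about the same.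

The next single point returns to the basis set of the optimisation and exchanges the functional. It comes to a 13.3 kcal/mol barrier at PBE0-D3(BJ)/def2-SVP//B3LYP-D3(BJ)/def2-SVP in the gas phase, in electronic energy, above the separated molecules, along with a reaction energy of -38.9 kcal/mol at PBE0-D3(BJ)/def2-SVP//B3LYP-D3(BJ)/def2-SVP in the gas phase, in electronic energy, between the separate, relaxed molecules of the two sides. With B3LYP-D3(BJ)/def2-SVP as the reference, PBE0-D3(BJ)/def2-SVP//B3LYP-D3(BJ)/def2-SVP moves the barrier, counted from the separated molecules, by no more than 0.1 kcal/mol, in electronic energy in the gas phase: the two values count as about the same.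

What remains is a third functional, taken with two further basis sets. The calculation arrives at a 19.6 kcal/mol barrier at ωB97X-D/6-311+G(d,p)//B3LYP-D3(BJ)/def2-SVP in the gas phase, in electronic energy, above the separated molecules, along with a reaction energy of -34.5 kcal/mol at ωB97X-D/6-311+G(d,p)//B3LYP-D3(BJ)/def2-SVP in the gas phase, in electronic energy, between the separate, relaxed molecules of the two sides. With B3LYP-D3(BJ)/def2-SVP as the reference, ωB97X-D/6-311+G(d,p)//B3LYP-D3(BJ)/def2-SVP gives a barrier, counted from the separated molecules, that is 6.2 kcal/mol higher, in electronic energy in the gas phase. With the other basis set, the step has a 22.3 kcal/mol barrier at ωB97X-D/def2-TZVP//B3LYP-D3(BJ)/def2-SVP in the gas phase, in electronic energy, above the separated molecules, along with a reaction energy of -31.1 kcal/mol at ωB97X-D/def2-TZVP//B3LYP-D3(BJ)/def2-SVP in the gas phase, in electronic energy, between the separate, relaxed molecules of the two sides. With B3LYP-D3(BJ)/def2-SVP as the reference, ωB97X-D/def2-TZVP//B3LYP-D3(BJ)/def2-SVP gives a barrier, counted from the separated molecules, that is 8.9 kcal/mol higher, in electronic energy in the gas phase.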